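The bonds that have to be made and broken can be read off the drawing: `COC(=O)[C@H:1]1[CH2:9][C:3](=O)[O:2]1>>COC(=O)[CH:1]=[CH2:9].O=[C:3]=[O:2]`. As drawn, from left to right, this step is a loss of carbon dioxide from a beta-lactone ([2+2] cycloreversion to an alkene).

The left side is a single molecule, `COC(=O)[C@H:1]1[CH2:9][C:3](=O)[O:2]1`, with a four-membered ring. The right side holds two molecules: `[CH2:9]=[CH:1]C(=O)OC`, the methyl ester of acrylic acid, and `O=[C:3]=[O:2]`, carbon dioxide. Two ring bonds break, C9-C3 and C1-O2. No pair of atoms that stood apart on the left is joined on the right. C9-C1 rises to a double bond, and that is the alkene of the product. O2-C3 rises to a double bond as well, inside carbon dioxide. C1 carries the methyl ester group and one hydrogen, and it is the one stereocentre of the drawing; on the right that stereocentre is gone, and C1 is an alkene carbon. C9 is a ring methylene on the left and the methylene end of the alkene on the right. C3 carries the carbonyl oxygen of the lactone, and this oxygen ends as the partner of O2 in carbon dioxide.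

Each reaction energy is the difference between the separate, relaxed molecules of the two sides: what the product side has, less what the reactant side has; the level is B3LYP-D3(BJ)/def2-SVP in the gas phase, for geometries and harmonic frequencies too; throughout this class one molecule becomes two; free energies are for ideal gases at 298.15 K, each species at 1 atm. A correction of -13.1 kcal/mol leads from this step's reaction energy of -13.9 kcal/mol in electronic energy to -27.0 kcal/mol in free energy. One molecule ends as two, so vibration has turned into free motion: the entropy term alone comes to -11.2 kcal/mol; the remaining -1.9 kcal/mol of the correction comes from zero-point energy and thermal enthalpy. For the 8,144 computed steps of whatever class in which one molecule becomes two, the largest with 24 non-hydrogen atoms, the median of the corrections is -15.1 kcal/mol and four in five fall between -17.1 kcal/mol and -13.3 kcal/mol; for a step whose class is not counted, that gives: electronic reaction energy less 15.1 kcal/mol, margin 2.0 kcal/mol. That margin comes from the steps counted, most of which lose a small molecule, and does not hold for every class: many steps that split a molecule take off about 18 kcal/mol. Narrowed to this class (172 counted steps) the median correction is -13.4 kcal/mol and four in five fall between -14.3 kcal/mol and -13.1 kcal/mol; this step's own correction lies at the upper end of that range. The class's rule gives a further step's reaction energy in free energy as its electronic reaction energy less 13.4 kcal/mol, give or take 0.9 kcal/mol (how far that range reaches from its median); such a margin covers the correction alone and says nothing of how accurate either reaction energy is. For this step the count of molecules alone leads to -29.0 kcal/mol, the calculation to -27.0 kcal/mol: a gap of 2.0 kcal/mol, inside the count's margin of 2.0 kcal/mol. The class's rule, worked likewise: -13.9 kcal/mol less 13.4 kcal/mol gives -27.3 kcal/mol, 0.3 kcal/mol from the computed -27.0 kcal/mol, inside the class's margin of 0.9 kcal/mol; the nearer estimate is the class's.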